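`C[O:4][CH2:1][C@H:3](C)[N:5](C)N`

Here is the step whose bonds have to be made and broken at C1, C3, O4 and N5: `C[O:4][CH2:1][C@H:3](C)[N:5](C)N>>C[O:4][C@H:3](C)[CH2:1][N:5](C)N`. In this step, as in every member of its class, a carbon-nitrogen bond forms, a carbon-oxygen bond forms, a carbon-nitrogen bond breaks and a carbon-oxygen bond breaks; the members are steps that start from one molecule, all from two public data sets and recomputed here. Membership goes by the changing bonds and by which of them share an atom, not by what else the molecule bears; the largest member has 9 non-hydrogen atoms.

The reactant is an open chain with no ring in it. A methyl group on O4 makes a methoxy group, and O4 is joined to C1, a methylene carbon. C1 is bonded to C3, a stereocentre that carries a methyl group, a hydrogen and N5. N5 is the substituted nitrogen of a hydrazine: it bears C3, a methyl group and an amino group, and it carries no hydrogen of its own. The drawing shows no formal charge and no double bond anywhere. C1-O4 breaks and C3-N5 breaks. C1-N5 forms and C3-O4 forms. At the saddle point, the reacting atoms C1, O4, C3 and N5 make a ring of four atoms. The product has the methoxy group on C3 through the new C3-O4 bond, and C3 now bears oxygen, methyl and hydrogen beside C1. C1 is still a methylene carbon, and it now holds the hydrazine through the new C1-N5 bond.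

Both barriers count from the minimum at the reactant end of the path, at B3LYP-D3(BJ)/def2-SVP in the gas phase, with geometries and harmonic frequencies of that level; in this class one molecule passes through the saddle point. The energy that vibrations keep at absolute zero, the zero-point energy, differs between starting point and saddle point: that difference is added to the electronic barrier. This step's barrier is 81.4 kcal/mol in electronic energy and 77.4 kcal/mol with zero-point energy: a correction of -4.0 kcal/mol. Over 104 counted steps of the class: a median correction of -4.0 kcal/mol, -4.6 kcal/mol to -2.8 kcal/mol for four in five; this step's correction lies inside that range. A margin of 1.2 kcal/mol around the electronic barrier less 4.0 kcal/mol took in at least four in five of these steps: keep it for a further step. On this step the rule predicts 77.4 kcal/mol, the calculation finds 77.4 kcal/mol, 0.0 kcal/mol away, inside the margin.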